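`Fc1c(F)c(F)c([C:3]#[N+:9][S-:2])c(F)c1F.C[C:7]#[C:5]CO>>C[c:7]1[s:2][n:9][c:3](-c2c(F)c(F)c(F)c(F)c2F)[c:5]1CO`

`Fc1ccccc1[C:3]#[N+:9][S-:2].C[C:7]#[C:5]CO>>C[c:7]1[s:2][n:9][c:3](-c2ccccc2F)[c:5]1CO`

As drawn, from left to right, either reaction is a 1,3-dipolar cycloaddition of a nitrile sulfide to an alkyne.

The single change between the two structures is the aryl ring on C3. The pentafluorophenyl member carries fluorine on all five open positions of that ring. The 2-fluorophenyl member carries one fluorine, on a ring carbon next to the carbon joined to C3, and hydrogen on the remaining four positions.

Everything else in the drawings is common to the pentafluorophenyl member and the 2-fluorophenyl member. The nitrile sulfide is a straight chain of C3, N9 and S2, drawn with a triple bond C3-N9, a formal positive charge on N9 and a formal negative charge on S2. The partner is a four-carbon alkyne with its triple bond at C5-C7: C7 bears a methyl group, and C5 bears a hydroxymethyl group.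

Two bonds form: C3-C5 and S2-C7. Nothing is drawn as breaking. The aryl ring is attached directly to C3, an atom that gains a bond, and none of the ring's own bonds is made or broken.

Each product is a five-membered ring with sulfur and nitrogen side by side. Going round it, the atoms run S2, N9, C3, C5, C7. The aryl ring stays on C3, the hydroxymethyl group on C5 and the methyl group on C7.

No structure is optimised anew in the solvent model: the geometries are the gas-phase ones; gaps of 1.0 kcal/mol or less are left uncalled; electronic energy and the level B3LYP-D3(BJ)/def2-SVP apply to every barrier here; for either member a barrier is the height above the separated molecules.

The barriers in the gas phase are 5.0 kcal/mol for the pentafluorophenyl member and 8.2 kcal/mol for the 2-fluorophenyl member: the two lie 3.2 kcal/mol apart, and the pentafluorophenyl member has the lower barrier.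

For the pentafluorophenyl member the barrier in a conductor-like polarizable continuum model of acetonitrile is 8.2 kcal/mol, for the 2-fluorophenyl member it is 10.4 kcal/mol, a gap of 2.2 kcal/mol with the pentafluorophenyl member as the lower.

The barriers move by +3.2 kcal/mol for the pentafluorophenyl member and by +2.2 kcal/mol for the 2-fluorophenyl member between the gas phase and the conductor-like model of acetonitrile; the gap, the 2-fluorophenyl member's barrier less the pentafluorophenyl member's, goes from +3.2 kcal/mol to +2.2 kcal/mol: a move of 1.0 kcal/mol.

Over 343 counted pairs, made of 273 reactions of this class, the median size of a barrier's move is 2.4 kcal/mol, that of a gap's move 0.2 kcal/mol; 0.6 kcal/mol or less is the move of eight gaps in ten; the order that is called in the gas phase, in 116 pairs, stands in the conductor-like model of acetonitrile in 87, is turned round in none and is too close to call in 29; the count takes in this pair too.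

As for a further pair of this class, take the gap in the gas phase as the estimate of the gap in the conductor-like model of acetonitrile, usually to within 0.6 kcal/mol; a barrier by itself moves by 2.4 kcal/mol in the median, at least twice as far as a gap (0.2 kcal/mol); what is counted is what the change of medium does to a pair's gap, not the error of the continuum model.

This pair's gap moves by 1.0 kcal/mol, beyond the allowance of 0.6 kcal/mol; the pentafluorophenyl member has the lower barrier in the gas phase and in the conductor-like model of acetonitrile alike: the order holds.

How often such an estimate holds was counted on some computed cases of the class; for further cases it may hold less often.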